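Which bonds change, and between which labelled atoms, in the step `CC(C)C[C:3]1([C:6](=O)[N:1]=[N+:7]=[N-:8])CC1>>CC(C)C[C:3]1([N:1]=[C:6]=O)CC1.[N:7]#[N:8]`?

The reactant `CC(C)C[C:3]1([C:6](=O)[N:1]=[N+:7]=[N-:8])CC1` holds a cyclopropane ring of three carbons. One ring carbon, C3, bears four carbon neighbours: its two ring partners, both methylene groups; an isobutyl chain, joined through its methylene end; and the carbonyl carbon C6. C6 carries a doubly bonded oxygen and N1, the nitrogen through which an azide chain of N1, N7 and N8 is attached. That chain is drawn with a positive formal charge on N7 and a negative formal charge on N8, and the molecule is neutral overall. The step drawn here, read from left to right, is a Curtius rearrangement.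

Two bonds break. C3-C6 breaks, which parts the ring carbon from the carbonyl carbon. N1-N7 breaks, which parts N1 from the other two nitrogens of the azide chain. One new bond forms: C3-N1, between the ring carbon and the nitrogen. C6-N1, drawn single in the reactant, rises to a double bond. N7-N8, drawn double in the azide, is drawn triple on the right, where N7 and N8 stand as a free molecule of dinitrogen with both formal charges gone. C6 keeps its oxygen and now has N1 as its one other partner, so the new group on C3 is an isocyanate, attached through N1. The cyclopropane ring and the isobutyl chain stay on C3 as drawn, and none of their bonds is among those that change.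

On geometries from B3LYP-D3(BJ)/def2-SVP throughout: electronic energies in the gas phase, with barriers from the reactant at its lowest located minimum. This step's barrier reads 38.3 kcal/mol at B3LYP/def2-SVP and 38.5 kcal/mol at B3LYP-D3(BJ)/def2-SVP, a move by +0.2 kcal/mol. In its class, 203 steps computed alike, the same change comes to +0.3 kcal/mol in the median and to between -0.2 kcal/mol and +0.6 kcal/mol in eight of ten: this step lies inside that span. Between B3LYP/def2-SVP and B3LYP-D3(BJ)/def2-SVP the class's median move is small, +0.3 kcal/mol: on a next step of this class computed alike it is the allowance that counts: 0.5 kcal/mol around the barrier at B3LYP/def2-SVP with the median added, as in eight of ten or more of these steps. This step's own sum, 38.6 kcal/mol, misses its barrier at B3LYP-D3(BJ)/def2-SVP by 0.1 kcal/mol: within the allowance. This step's barrier is better taken from ωB97M-V/def2-TZVP, which on the same geometries gives 30.6 kcal/mol.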